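`c1cc([C@H:4]2O[CH2:3][CH:5]=[CH:9]2)ccn1`

C4 carries a pyridine ring, the ring oxygen and H4, whereas C3 carries the same oxygen, H3 and a second hydrogen, in the reaction as drawn: `c1cc([C@H:4]2O[CH2:3][CH:5]=[CH:9]2)ccn1>>c1cc(-[c:4]2o[cH:3][cH:5][cH:9]2)ccn1.[H][H]`. The step drawn here, read from left to right, is a loss of dihydrogen from a five-membered ring (a 1,4-elimination across the ring). The reactant is a dihydrofuran: its five-membered ring runs from C4 through the oxygen to C3, on to C5 and C9, and back to C4. C9 and C5 share the ring's carbon-carbon double bond, and each bears one hydrogen. The pyridine ring is joined to C4 through the carbon opposite its nitrogen, and C4 is a stereocentre as drawn. H4-C4 and C3-H3 break, and H4-H3 forms, which gives dihydrogen. C4-C9 and C5-C3 each rise to a double bond, and C9-C5 drops to a single bond. The product `[cH:5]1[cH:3]o[c:4](-c2ccncc2)[cH:9]1` is a furan in which C4 bears the pyridine ring and C3 bears one hydrogen. Electronic energies in the gas phase, barriers from the reactant at its lowest located minimum; both levels on geometries from B3LYP-D3(BJ)/def2-SVP. The barrier of this step: 53.2 kcal/mol at M06-2X/def2-TZVP; 52.1 kcal/mol at ωB97M-V/def2-TZVP; the move, -1.1 kcal/mol. The median move among 266 steps of its class computed alike is -1.1 kcal/mol; the middle eight tenths reach from -1.7 kcal/mol to -0.9 kcal/mol: this step lies inside that span. To estimate the barrier at ωB97M-V/def2-TZVP of a next step computed alike, take its barrier at M06-2X/def2-TZVP, add the median of the class and keep 0.6 kcal/mol as allowance; eight of ten or more of the counted steps lay inside. If nothing is added, this step's barrier at M06-2X/def2-TZVP is 1.1 kcal/mol off the one at ωB97M-V/def2-TZVP; adding the median gives 52.1 kcal/mol and leaves 0.0 kcal/mol: within the allowance. This step is one of the 266 steps counted.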